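`[CH:4]#[N+:2][NH-:1].C/[CH:8]=[CH:7]/C#N`

Five atoms, N1, N2, C4, C7 and C8, make up the ring of reacting atoms at the saddle point of this step, and they come from two small molecules: `[CH:4]#[N+:2][NH-:1].C/[CH:8]=[CH:7]/C#N>>C[C@@H:8]1[NH:1][N:2]=[CH:4][C@H:7]1C#N`. As drawn, from left to right, this step is a 1,3-dipolar cycloaddition of a nitrile imine to an alkene.

The left-hand molecule, `[CH:4]#[N+:2][NH-:1]`, is a chain of three heavy atoms. C4 is its carbon end: it bears one hydrogen and is joined to N2 by a triple bond. N2, the middle atom, carries a formal positive charge and no hydrogen. N1 is the nitrogen end: it bears one hydrogen and a formal negative charge, and a single bond links it to N2.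

The right-hand molecule, `C/[CH:8]=[CH:7]/C#N`, is a row of four carbons ending in a nitrile nitrogen. C7 and C8 are its alkene carbons. C8 bears a methyl group and one hydrogen, C7 bears a cyano group and one hydrogen, and the two groups are drawn trans across the double bond.

Two bonds form, and each joins one molecule to the other. C4-C7 forms between the carbon end of the chain and the alkene carbon that bears the cyano group. N1-C8 forms between the nitrogen end of the chain and the alkene carbon that bears the methyl group. C7-C8 drops to a single bond. C4-N2, a triple bond as drawn in the chain, is a double bond in the product. The methyl and cyano groups have no bond that changes.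

The product, `C[C@@H:8]1[NH:1][N:2]=[CH:4][C@H:7]1C#N`, is a neutral five-membered ring of two nitrogens and three carbons, with the formal charges of the chain gone. C7 and C8 are now stereocentres.

In this class two molecules meet at the saddle point; level, geometries and harmonic frequencies: B3LYP-D3(BJ)/def2-SVP; ideal gases, 298.15 K, 1 atm each; barriers count from the separated molecules. The Gibbs free energy of activation is the electronic barrier plus the changes in zero-point energy and thermal enthalpy, plus the entropy term, which is minus the temperature times the change in entropy. 3.6 kcal/mol in electronic energy, 16.7 kcal/mol in free energy: a correction of +13.1 kcal/mol. By itself the entropy term is +12.3 kcal/mol: two molecules that moved freely are one unit at the saddle point, and that motion is now vibration. 176 reactions counted for the class: a median correction of +13.2 kcal/mol, four in five between +12.5 kcal/mol and +14.3 kcal/mol; here it lies inside that range. For a further reaction of the class: its electronic barrier plus 13.2 kcal/mol, margin 1.1 kcal/mol: enough in at least four of five counted reactions. For this reaction the sum is 16.8 kcal/mol, the computed barrier 16.7 kcal/mol: a gap of 0.1 kcal/mol, inside the margin.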